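The question is how high the barrier of the step `[CH:1]#[N+:8][CH2-:9].COc1ccccc1[C:6]#[C:4]C>>COc1ccccc1[C:6]1=[C:4](C)[CH2:9][N:8]=[CH:1]1` stands, and which numbers can be quoted for it.

In the three-atom unit, C1 carries one hydrogen and is triply bonded to N8, which bears the formal plus charge. C9 is the methylene end, bonded to N8 and bearing the formal minus charge. On the alkyne, C6 carries the ortho-methoxyphenyl ring and C4 carries the methyl group. Two bonds form, C1-C6 and C9-C4. The product has a five-membered ring. The step drawn here, read from left to right, is a 1,3-dipolar cycloaddition of a nitrile ylide to an alkyne.

From these structures one would expect a real climb. The forecaster reasoned that C9 would donate into the empty pi orbital of the alkyne. It judged the alkyne a reluctant acceptor. The forecaster argued that the aryl and methyl groups would activate it only weakly. It reasoned that the linear alkyne carbons would have to bend. The forecaster concluded that the barrier would stand above that of the unsubstituted ylide with a simple partner. For the reaction energy, the forecaster reasoned that the charge-separated ylide would be a high-energy starting point. It expected the conjugated carbon-nitrogen double bond of the product to add to the gain.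

Turning to numbers, what follows is electronic energy at ωB97M-V/def2-TZVP on geometries from B3LYP-D3(BJ)/def2-SVP in the gas phase wherever nothing else is named, with each barrier counted from the separated molecules. The calculation finds a barrier of 11.6 kcal/mol in electronic energy above the separated molecules at ωB97M-V/def2-TZVP//B3LYP-D3(BJ)/def2-SVP in the gas phase. The blind forecast of 11.0 kcal/mol for the barrier in electronic energy above the separated molecules at ωB97M-V/def2-TZVP//B3LYP-D3(BJ)/def2-SVP in the gas phase lies 0.6 kcal/mol under the calculated value and counts as a hit.

The same saddle point can be quoted in other kinds of energy. Next comes a barrier of 12.6 kcal/mol in electronic energy with zero-point energy above the separated molecules at ωB97M-V/def2-TZVP//B3LYP-D3(BJ)/def2-SVP in the gas phase. Enthalpy follows with a barrier of 12.1 kcal/mol in enthalpy above the separated molecules at ωB97M-V/def2-TZVP//B3LYP-D3(BJ)/def2-SVP in the gas phase. The free-energy account opens with a barrier of 24.8 kcal/mol in free energy (harmonic, 1 atm) above the separated molecules at ωB97M-V/def2-TZVP//B3LYP-D3(BJ)/def2-SVP in the gas phase.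

The treatment of low modes after Grimme gives each vibration an entropy between that of a harmonic oscillator and that of a free rotor, closer to the rotor the softer the vibration, while zero-point energy and enthalpy stay harmonic. That treatment yields a barrier of 25.1 kcal/mol in free energy (low modes after Grimme, 1 atm) above the separated molecules at ωB97M-V/def2-TZVP//B3LYP-D3(BJ)/def2-SVP in the gas phase. Changing the standard state gives a barrier of 22.9 kcal/mol in free energy (harmonic, 1 M) above the separated molecules at ωB97M-V/def2-TZVP//B3LYP-D3(BJ)/def2-SVP in the gas phase. With both changes the figure is a barrier of 23.2 kcal/mol in free energy (low modes after Grimme, 1 M) above the separated molecules at ωB97M-V/def2-TZVP//B3LYP-D3(BJ)/def2-SVP in the gas phase.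

Now the level of theory, with the geometries left as they are. On the geometries optimised at B3LYP-D3(BJ)/def2-SVP, the saddle point's and those of the minima on both sides, the barrier in electronic energy above the separated molecules in the gas phase comes to 9.2 kcal/mol at B3LYP-D3(BJ)/def2-SVP, 10.8 kcal/mol at M06-2X/6-311+G(d,p), 8.3 kcal/mol at PBE0-D3(BJ)/def2-SVP and 11.6 kcal/mol at ωB97M-V/def2-TZVP. In detail, set against B3LYP-D3(BJ)/def2-SVP, M06-2X/6-311+G(d,p)//B3LYP-D3(BJ)/def2-SVP raises the barrier, counted from the separated molecules, by 1.6 kcal/mol, both in electronic energy in the gas phase. Beside it, set against B3LYP-D3(BJ)/def2-SVP, PBE0-D3(BJ)/def2-SVP//B3LYP-D3(BJ)/def2-SVP moves the barrier, counted from the separated molecules, by 0.9 kcal/mol, which counts as about the same, both in electronic energy in the gas phase.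

Past the saddle point the path runs on to the product. The step comes with a reaction energy in electronic energy between the minima at the two ends of the path at ωB97M-V/def2-TZVP//B3LYP-D3(BJ)/def2-SVP in the gas phase that comes to -88.9 kcal/mol. The same path has a reaction energy in electronic energy between the minima at the two ends of the path at B3LYP-D3(BJ)/def2-SVP in the gas phase that comes to -83.1 kcal/mol. The free partners have a reaction energy in electronic energy between the separate, relaxed molecules of the two sides at ωB97M-V/def2-TZVP//B3LYP-D3(BJ)/def2-SVP in the gas phase that comes to -94.0 kcal/mol. The blind forecast of -68.0 kcal/mol for the reaction energy in electronic energy between the separate, relaxed molecules of the two sides at ωB97M-V/def2-TZVP//B3LYP-D3(BJ)/def2-SVP in the gas phase lies 26.0 kcal/mol over the calculated value.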